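Which bonds have to be made, and which have to change, in `CO/[C:1]([CH:4]=[CH2:6])=[CH:3]\COC/[CH:8]=[CH:9]/C(F)(F)F>>CO[C:1]1=[CH:4][CH2:6][C@H:9](C(F)(F)F)[C@H:8]2COC[C@H:3]12`? Two bonds have to be made: C6-C9 and C3-C8. No bond breaks outright, and the other changes are changes of order. C6-C4 drops to a single bond. C1-C3 drops to a single bond. C9-C8 drops to a single bond. C4-C1 rises to a double bond.

What kind of reaction is that? Read the reactant from one end. C6 is a methylene end with a double bond to C4. C4 is joined to C1, and C1 carries the methoxy group and has a double bond to C3. So C6, C4, C1 and C3 make up a diene. From C3 a chain of a methylene, an oxygen and a second methylene runs to C8. C8 has a double bond to C9, and C9 bears the trifluoromethyl group. So the alkene partner belongs to the same molecule, and this is an intramolecular Diels-Alder reaction: the diene ends C6 and C3 meet C9 and C8.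

What does the product look like? Walk round the ring: C1, C4, C6, C9, C8, C3 and back to C1 make a six-membered carbon ring. C3 and C8 also stand in a second ring of five atoms, made of these two carbons, the two methylene groups and the oxygen. The one double bond left in the product lies between C1 and C4, with the methoxy group still on C1. C3, C8 and C9 are stereocentres in the product as drawn, each bearing one hydrogen.

How high is the pass from the reactant to this product? Energies are electronic, at B3LYP-D3(BJ)/def2-SVP; the barrier is counted from the minimum at the reactant end of the path; each number in a solvent rests on single points at the gas-phase geometries and is set against the gas phase; 0.5 kcal/mol or less counts as about the same. The calculation finds a barrier of 15.0 kcal/mol in the gas phase for this step. C6 and C9, and C3 and C8, are the pairs of atoms joined in this step. With the conductor-like model, acetonitrile raises the barrier by 0.1 kcal/mol; toluene leaves it unchanged to the tenth of a kcal/mol: both count as about the same as in the gas phase. C9 bears the trifluoromethyl group in the reactant and in the product alike. With SMD, acetonitrile leaves the barrier unchanged to the tenth of a kcal/mol; toluene leaves it unchanged to the tenth of a kcal/mol: both count as about the same as in the gas phase. C1 bears the methoxy group on both sides of the arrow. Which of the two continuum models is used, the conductor-like one or SMD, moves the barrier by no more than 0.5 kcal/mol for either solvent. The oxygen in the chain between C3 and C8 is bonded to the same two methylene groups on both sides of the arrow. By charge is meant the IAO charge. The labelled atoms are C1, C3, C4 and C6 of the diene and C8 and C9 of the alkene: C6-C9 and C3-C8 form, C4-C1 rises to a double bond, C6-C4 drops to a single bond, C1-C3 drops to a single bond and C9-C8 drops to a single bond. The labelled atoms bear about as much charge, whatever its sign, at the transition state as at the reactant end of the path. Of every 100 steps computed alike whose labelled atoms bear about as much charge, signs aside, at the transition state, acetonitrile in the conductor-like model lowers the barrier in 46, leaves it about the same in 36 and raises it in 18: this step is one of the 36 with about the same barrier; in SMD acetonitrile leaves this step's barrier about the same.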